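`Br[c:1]1o[cH:6][cH:7][cH:5]1.FC(F)C[CH:3]=[O:2]`

Study notes on one series, for later. One position varies: the substituent on the carbon bound to C3, the carbonyl carbon of the aldehyde partner, and four groups are tried there, namely difluoromethyl, fluoro, 2-furyl and methoxycarbonyloxy. The other partner is in each case the bromofuran `Brc1ccco1`. The four aldehydes, in that order, are `O=CCC(F)F`, `O=CCF`, `O=CCc1ccco1` and `COC(=O)OCC=O`.

Drawn out for the difluoromethyl member, the whole reaction is `Br[c:1]1o[cH:6][cH:7][cH:5]1.FC(F)C[CH:3]=[O:2]>>FC(F)C[C@@H:3]1[C@@:1]2(Br)O[C@H:6]([CH:7]=[CH:5]2)[O:2]1`. Labels are worth fixing now. In the ring, C1 carries the bromine and is joined to the ring oxygen and to C5; C5 is joined to C7, C7 to C6, and C6 back to the ring oxygen. On the aldehyde, C3 is double-bonded to O2. Two bonds form, C1-C3 and C6-O2, and no bond breaks as drawn. The rest is bookkeeping of the drawn bonds: C3-O2 drops to a single bond, C1-C5 and C7-C6 each drop to a single bond, and C5-C7 rises to a double bond. The bromine stays on C1. All four members share this, and in each the reacting atoms C1, C5, C7, C6, O2 and C3 form a ring of six atoms at the transition state.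

What differs sits outside that ring, on the carbon bound to C3. Sorting by the atom through which the group attaches to that carbon gives two pairs. Fluoro attaches through fluorine and methoxycarbonyloxy through oxygen; difluoromethyl and 2-furyl attach through carbon, and in difluoromethyl the two fluorines stand on that attached carbon.

So the open questions: how high is each barrier, and which other quantity changes from group to group along with it?

One convention before any energy: here the level is ωB97M-V/def2-TZVP//B3LYP-D3(BJ)/def2-SVP in the gas phase, energies are told in electronic energy and a barrier is measured from the separated molecules, save where something else is named. Setting neighbours side by side, the barrier in electronic energy above the separated molecules at ωB97M-V/def2-TZVP//B3LYP-D3(BJ)/def2-SVP in the gas phase for the difluoromethyl member, 22.7 kcal/mol, is higher than that for the fluoro member, 21.5 kcal/mol. For the other pair, the barrier in electronic energy above the separated molecules at ωB97M-V/def2-TZVP//B3LYP-D3(BJ)/def2-SVP in the gas phase for the 2-furyl member, 21.2 kcal/mol, and that for the methoxycarbonyloxy member, 20.2 kcal/mol, are about the same. The calculation gives a range of 2.5 kcal/mol between the lowest and the highest value of the barrier in electronic energy above the separated molecules at ωB97M-V/def2-TZVP//B3LYP-D3(BJ)/def2-SVP in the gas phase in the series.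

The reaction energy is the first quantity to check. How does it run over the four groups? In the calculation there is a reaction energy for the difluoromethyl member of -2.9 kcal/mol in electronic energy between the separate, relaxed molecules of the two sides at ωB97M-V/def2-TZVP//B3LYP-D3(BJ)/def2-SVP in the gas phase, beside a reaction energy for the fluoro member of -2.1 kcal/mol in electronic energy between the separate, relaxed molecules of the two sides at ωB97M-V/def2-TZVP//B3LYP-D3(BJ)/def2-SVP in the gas phase. The remaining pair has a reaction energy for the 2-furyl member of -2.9 kcal/mol in electronic energy between the separate, relaxed molecules of the two sides at ωB97M-V/def2-TZVP//B3LYP-D3(BJ)/def2-SVP in the gas phase, and also a reaction energy for the methoxycarbonyloxy member of -3.7 kcal/mol in electronic energy between the separate, relaxed molecules of the two sides at ωB97M-V/def2-TZVP//B3LYP-D3(BJ)/def2-SVP in the gas phase.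

Next a length: how far apart are C1 and C3 at the saddle point? The optimised structures have C1-C3 at 1.87 Å at the transition state of the difluoromethyl member and C1-C3 at 1.90 Å at the transition state of the fluoro member. The other two have C1-C3 at 1.91 Å at the transition state of the 2-furyl member and C1-C3 at 1.91 Å at the transition state of the methoxycarbonyloxy member.

Then the evenness of the two new bonds. Charges are IAO charges and bond orders are Wiberg bond orders in the IAO basis, at B3LYP-D3(BJ)/def2-SVP. The computed structures show a synchronicity of 0.79 at the transition state of the difluoromethyl member and a synchronicity of 0.82 at the transition state of the fluoro member. Alongside stand a synchronicity of 0.82 at the transition state of the 2-furyl member and a synchronicity of 0.82 at the transition state of the methoxycarbonyloxy member.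

One further quantity is a charge. Which charge does O2 carry in each member? Computed, the atom holds -0.50 e on O2 at the transition state of the difluoromethyl member and -0.48 e on O2 at the transition state of the fluoro member. Next come -0.48 e on O2 at the transition state of the 2-furyl member and -0.48 e on O2 at the transition state of the methoxycarbonyloxy member.

Where on the path does the transition state stand? The transition state is central in all four members. Which of the two new bonds has come further? C1-C3 is further along than C6-O2 at the transition state of the difluoromethyl member.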